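`[H]\N=[CH:2]/[C:4](=[C:5](O)/C=N/[H])[NH2:3]`

Four atoms carry labels in this open-chain molecule. C4 bears the amino group N3, C5 bears a hydroxyl group and an unlabelled imine carbon, and C2 is the carbon of a second imine group, attached to C4. A double bond joins C4 and C5, which places C2 one bond from C4 and two bonds from C5. The reaction as drawn is `[H]\N=[CH:2]/[C:4](=[C:5](O)/C=N/[H])[NH2:3]>>[H]/N=[CH:2]\[C:5](O)(/C=N/[H])[C-:4]=[NH2+:3]`.

The bonds that change in this step: a carbon-carbon bond forms, a carbon-carbon bond breaks, a carbon-nitrogen single bond becomes a double bond and a carbon-carbon double bond becomes a single bond; the members of its class, steps that start from one molecule, drawn from a public data set and recomputed here, share this pattern. For the class it counts which bonds change and which of them share an atom, nothing else in the molecule; no member has more than 10 non-hydrogen atoms.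

Between which atoms do these changes fall? C5-C2 is the new bond, and C4-C2 breaks. C4-N3 rises to a double bond, and C5-C4 drops to a single bond. Reactant and product are isomers: the imine carbon C2 ends on C5, the neighbour of its old partner.

What do the reacting atoms form at the saddle point? There C2, C4 and C5 form a three-membered ring, and N3 lies outside it.

What is new in the product, `[H]/N=[CH:2]\[C:5](O)([C-:4]=[NH2+:3])/C=N/[H]`? C5 is now a saturated carbon with four single bonds, to the hydroxyl oxygen, to C4 and to the two imine carbons. C4 has two neighbours, C5 and N3, and carries a formal negative charge. N3 keeps two hydrogens and carries a formal positive charge, which leaves the molecule neutral overall.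

The two barriers told here count from the minimum at the reactant end of the path; in this class one molecule passes through the saddle point; all at B3LYP-D3(BJ)/def2-SVP, geometries and harmonic frequencies too, as an ideal gas at 298.15 K and 1 atm. Three terms lead from the electronic barrier to the free energy of activation: zero-point energy, thermal enthalpy, and minus the temperature times the entropy, each as a change. In free energy the barrier of this step reads 66.8 kcal/mol, in electronic energy 68.3 kcal/mol: they differ by the correction, -1.5 kcal/mol. -1.6 kcal/mol is the median correction over 110 of the class's steps, and -2.5 kcal/mol to -0.8 kcal/mol holds four in five of them; the step told here lies inside that range. The rule to carry over: electronic barrier less 1.6 kcal/mol gives the barrier in free energy, within 0.9 kcal/mol for at least four in five counted steps. Here: 68.3 kcal/mol less 1.6 kcal/mol leaves 66.7 kcal/mol, against 66.8 kcal/mol computed: 0.1 kcal/mol apart, inside the margin.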